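What do the drawn structures show? The methyl member is `C/[N:8]=[C:1](\C)[N:2]=[C:4](C)C` and the amino member is `C[C:4](C)=[N:2]/[C:1](C)=[N:8]/N`. Both hold a chain of four reacting atoms, N8, C1, N2 and C4. C4 carries two methyl groups and C1 carries one. The products are `C[N:8]1[C:4](C)(C)[N:2]=[C:1]1C` and `C[C:4]1(C)[N:2]=[C:1](C)[N:8]1N`, each a ring of four atoms.

Which bonds change between reactant and product? C4-N8 forms. C4-N2 drops to a single bond, C1-N2 rises to a double bond, and C1-N8 drops to a single bond.

What is changed, and where does it sit? The varied group stands on N8 itself, an atom that receives the new bond. In one member it is a methyl group, in the other an amino group, whose nitrogen is bonded directly to N8. Everything else is drawn alike.

What would one expect from this one change? The forecaster pictured N8 as the attacking end and C4 as the end that is attacked. It reasoned that the lone pair of the amino group would push electron density toward N8 and make it a stronger nucleophile toward C4. The forecaster argued that the neighbouring lone pairs on the two bonded nitrogens would repel each other, that this would raise the reactant, and that it would loosen the pi bond between C1 and N8. The methyl group was expected to offer none of this. The forecaster judged that the product side would give no counterweight. It therefore expected the amino member to have the lower barrier, by a moderate margin.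

How are the energies counted? Throughout, barriers are counted from the reactant as the data set optimised it on its own; unless something else is named they are given in electronic energy, in the gas phase, at B3LYP-D3/TZVP. The energies are the RGD1 data set's own, at B3LYP-D3/TZVP; the set assigned each saddle point to its reaction with a trained classifier and reports no path followed from any of them at a DFT level; bond orders and charges are ours, at B3LYP-D3(BJ)/def2-SVP on the data set's geometries.

On which member it is: the blind forecast that the amino member would have the lower barrier holds: the barrier in electronic energy at B3LYP-D3/TZVP in the gas phase (above the reactant as the data set optimised it on its own) for the amino member, 29.6 kcal/mol, is lower than that for the methyl member, 31.7 kcal/mol.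

How wide is the gap between the two barriers? In the calculation, the barrier in electronic energy at B3LYP-D3/TZVP in the gas phase (above the reactant as the data set optimised it on its own) of the amino member lies 2.1 kcal/mol below that of the methyl member. The blind forecast of 3.0 kcal/mol for the gap by which the amino member would lie below the other, both barriers taken in electronic energy at B3LYP-D3/TZVP in the gas phase (above the reactant as the data set optimised it on its own), came out 0.9 kcal/mol too large, which counts as a hit.

How long is the new bond at each saddle point? The group stands on N8. The bond to ask about is C4-N8, and here C4-N8 at the transition state of the methyl member, 2.09 Å, and that bond at the transition state of the amino member, 2.06 Å, are about the same.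

Where does each saddle point stand between its two sides? By the computed structures, the transition state is central in both members.

What does the ring closure come to in energy for each member? For the two products, the reaction energy in electronic energy at B3LYP-D3/TZVP in the gas phase (between the molecules of the two sides, each as the data set optimised it on its own) for the methyl member, 9.6 kcal/mol, is lower than that for the amino member, 13.4 kcal/mol. At this level, the forecaster's guess that the product side would give no counterweight does not hold for the reaction energies.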